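`Brc1ccc([C:8]2=[CH:9][C@@H:5]3O[C@H:1]2[CH:7]=[CH:3]3)cc1`

A: The bromophenyl group sits on C8, and C8 carries a double bond to C9. C8 is bonded to the bridgehead C1, C9 to the bridgehead C5, and one oxygen spans C1 and C5.

B: And the other bridge?

A: C7 hangs on C1 and C3 on C5, with a double bond between C7 and C3. Neither carries a group. The step as drawn is `Brc1ccc([C:8]2=[CH:9][C@@H:5]3O[C@H:1]2[CH:7]=[CH:3]3)cc1>>Brc1ccc(-[c:8]2[cH:9][cH:5]o[cH:1]2)cc1.[CH:3]#[CH:7]`.

B: Which bonds go?

A: C5-C3 and C1-C7 break, so C3 and C7 leave as the alkyne and the five-membered ring stays behind as the furan. As drawn, from left to right, this step is a retro-Diels-Alder loss of an alkyne from a 7-oxanorbornadiene to a furan.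

B: What would one have looked for from the structures alone?

A: The forecaster reasoned that both breaking bonds would have to stretch before the furan and the triple bond repaid anything. The aryl group should ease the climb through conjugation with the growing furan, and the oxygen bridge should weaken the cage. For the overall balance, the forecaster argued that opening the cage and forming the aromatic furan would push downhill. The forecaster judged that aromatic gain to be modest. Two sigma bonds traded for two extra pi bonds should push back, and the forecaster concluded that the step would end uphill.

B: Now the calculation.

A: Barriers are counted from the reactant at its lowest located minimum; unless something else is named they are given in electronic energy, in the gas phase, at ωB97M-V/def2-TZVP//B3LYP-D3(BJ)/def2-SVP. The saddle point stands at a barrier of 41.7 kcal/mol in electronic energy above the reactant at its lowest located minimum at ωB97M-V/def2-TZVP//B3LYP-D3(BJ)/def2-SVP in the gas phase. The blind forecast of 30.0 kcal/mol for the barrier in electronic energy above the reactant at its lowest located minimum at ωB97M-V/def2-TZVP//B3LYP-D3(BJ)/def2-SVP in the gas phase lies 11.7 kcal/mol under the calculated value.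

B: And beyond the bare electronic energy?

A: Next comes a barrier of 38.5 kcal/mol in electronic energy with zero-point energy above the reactant at its lowest located minimum at ωB97M-V/def2-TZVP//B3LYP-D3(BJ)/def2-SVP in the gas phase. Then there is a barrier of 39.1 kcal/mol in enthalpy above the reactant at its lowest located minimum at ωB97M-V/def2-TZVP//B3LYP-D3(BJ)/def2-SVP in the gas phase. The free energy brings a barrier of 37.9 kcal/mol in free energy (harmonic, 1 atm) above the reactant at its lowest located minimum at ωB97M-V/def2-TZVP//B3LYP-D3(BJ)/def2-SVP in the gas phase. With the other standard state the entry is a barrier of 37.9 kcal/mol in free energy (harmonic, 1 M) above the reactant at its lowest located minimum at ωB97M-V/def2-TZVP//B3LYP-D3(BJ)/def2-SVP in the gas phase.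

B: What does the treatment of low modes after Grimme do?

A: It places each vibration's entropy between that of a harmonic oscillator and that of a free rotor, the softer the vibration the closer to the rotor, while zero-point energy and enthalpy stay harmonic. That treatment gives a barrier of 37.9 kcal/mol in free energy (low modes after Grimme, 1 atm) above the reactant at its lowest located minimum at ωB97M-V/def2-TZVP//B3LYP-D3(BJ)/def2-SVP in the gas phase. Its partner on the other standard state is a barrier of 37.9 kcal/mol in free energy (low modes after Grimme, 1 M) above the reactant at its lowest located minimum at ωB97M-V/def2-TZVP//B3LYP-D3(BJ)/def2-SVP in the gas phase.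

B: Where does the step lead?

A: The path has a reaction energy in electronic energy between the minima at the two ends of the path at ωB97M-V/def2-TZVP//B3LYP-D3(BJ)/def2-SVP in the gas phase that comes to 13.2 kcal/mol. The density functional of the geometry has a reaction energy in electronic energy between the minima at the two ends of the path at B3LYP-D3(BJ)/def2-SVP in the gas phase that comes to 11.5 kcal/mol. The step also has a reaction energy in electronic energy between the separate, relaxed molecules of the two sides at ωB97M-V/def2-TZVP//B3LYP-D3(BJ)/def2-SVP in the gas phase that comes to 16.4 kcal/mol. The blind forecast of 6.0 kcal/mol for the reaction energy in electronic energy between the separate, relaxed molecules of the two sides at ωB97M-V/def2-TZVP//B3LYP-D3(BJ)/def2-SVP in the gas phase lies 10.4 kcal/mol under the calculated value.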